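I start with what the forecaster could see. It had the structures, the bonds that change, the level and the medium. It had no number of the calculation, and neither do I yet. So I read the drawing.

`CC(C)(C)[C:7]([N:8](C)[SiH3:9])=[O:6]>>CC(C)(C)/[C:7](=[N:8]\C)[O:6][SiH3:9]`

As drawn, from left to right, this step is a 1,3-shift of a silyl group from nitrogen to oxygen.

I go through the left side atom by atom. Si9 carries three hydrogens and sits on N8. N8 also carries a methyl group and is bonded to C7. C7 carries a tert-butyl group and is drawn double to O6. Now the right side. Si9 sits on O6, and C7 is drawn double to N8. So Si9-O6 forms and Si9-N8 breaks. N8-C7 rises to a double bond, and C7-O6 drops to a single bond. That much is settled by the drawing.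

Now I follow the forecaster's reasoning. The forecaster pictured silicon as five-coordinate while bridging N8 and O6. It reasoned that silicon would tolerate such a bridge well. It also thought that bending the silyl group over the amide would carry a real cost. The forecaster thought the tert-butyl group would destabilize the starting point and lower the barrier slightly. It expected that same group to hinder the bridge somewhat. The forecaster assumed the small silyl group would bridge readily. From these items the forecaster inferred one figure for the barrier in free energy. The forecaster expected the shift to be roughly thermoneutral, so it reasoned that the two silicon bonds would come out nearly equal. The forecaster judged that Si9-N8 would be stretched beyond its normal length and that Si9-O6 would still be long. It pictured a nearly symmetric bridge, and it concluded that the transition state would be central.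

Now I turn to the calculation, one item at a time. I take the bond that forms. The optimised structures give Si9-O6 measuring 1.72 Å at the product end of the path. Then comes Si9-O6 measuring 1.91 Å at the transition state. The forecast of 2.02 Å for Si9-O6 came out 0.11 Å too long, which counts as a hit.

Next is the bond that breaks. The optimised reactant has Si9-N8 measuring 1.80 Å at the reactant end of the path. The saddle geometry has Si9-N8 measuring 2.01 Å at the transition state. The forecast of 2.10 Å for Si9-N8 came out 0.09 Å too long, which counts as a hit.

I need the electrons now. By bond order is meant the Wiberg bond order in the IAO basis, by charge the IAO charge, at B3LYP-D3(BJ)/def2-SVP. The computed structure has Si9-O6 with a bond order of 0.47 at the transition state and Si9-N8 with a bond order of 0.47. Around C7 I find N8-C7 with a bond order of 1.55 and C7-O6 with a bond order of 1.28.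

How far have the two silicon bonds come? Si9-O6 has covered 59% of the way to its product bond order. Si9-N8 has covered 47% of the way to its product bond order. The two forming and breaking bonds have made 53% of their change in bond order on average. The blind forecast that the transition state would be central holds: this is a central transition state.

I check the path and the motion next. Along the path the bonds change in one stage. The saddle point has a single imaginary frequency of 262i cm-1. Si9-O6 makes up 53% of the stretching of the two forming and breaking bonds in the imaginary mode. Si9-N8 makes up 47% of the stretching of the two forming and breaking bonds in the imaginary mode.

Charges, then. N8 carries -0.43 e on N8 at the reactant end of the path, then -0.35 e on N8 at the transition state. O6 carries -0.49 e on O6 at the reactant end of the path, then -0.53 e on O6 at the transition state.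

I am ready for the climb. The level is ωB97M-V/def2-TZVP//B3LYP-D3(BJ)/def2-SVP in the gas phase and the energies are given in free energy (harmonic, 1 M), unless something else is named; a barrier is counted from the minimum at the reactant end of the path.

What does a continuum medium do to it? Going from the gas phase to the SMD (solvation model based on density) continuum model of acetonitrile at B3LYP-D3(BJ)/def2-SVP, in electronic energy, moves the barrier, counted from the reactant at its lowest located minimum, by 0.6 kcal/mol, which counts as about the same. Next, going from the gas phase to the SMD (solvation model based on density) continuum model of toluene at B3LYP-D3(BJ)/def2-SVP, in electronic energy, moves the barrier, counted from the reactant at its lowest located minimum, by 0.2 kcal/mol, which counts as about the same.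

I come to the barrier itself. With the saddle point and the minima on both sides kept as optimised at B3LYP-D3(BJ)/def2-SVP, the barrier in free energy (harmonic, 1 M) above the minimum at the reactant end of the path in the gas phase comes to 10.7 kcal/mol at B3LYP-D3(BJ)/def2-SVP, 8.9 kcal/mol at M06-2X/6-31G(d), 9.1 kcal/mol at M06-2X/def2-TZVP, 9.3 kcal/mol at ωB97X-D/def2-TZVP and 8.5 kcal/mol at ωB97M-V/def2-TZVP. The blind forecast of 24.0 kcal/mol for the barrier in free energy (harmonic, 1 M) above the minimum at the reactant end of the path at ωB97M-V/def2-TZVP//B3LYP-D3(BJ)/def2-SVP in the gas phase came out 15.5 kcal/mol too high.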